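A: The bonds at stake in `C[C:2]#[N+:8][CH-:10][C:1](Cl)=[C:9](C)[CH3:6]>>C/[CH:2]=[N:8]/[CH:10]=[C:1](/Cl)[C:9](C)=[CH2:6]` are H6-C2, which forms, and H6-C6, which breaks.

B: So H6 leaves the methyl carbon C6 and lands on C2. What kind of step is that?

A: The step drawn here, read from left to right, is a [1,6] shift of hydrogen from a methyl group, cis to the dipole on the far carbon of the vinyl group, to the nitrile carbon of a C-vinyl nitrile ylide, giving a 2-azatriene.

B: What else has to change in the drawn structures?

A: C6-C9 rises to a double bond, C1-C10 rises to a double bond, C9-C1 drops to a single bond, and C2-N8 drops from a triple to a double bond.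

B: How high is the saddle point above the reactant? And does that saddle point carry one number or several?

A: Start with the convention: here the level is ωB97M-V/def2-TZVP//B3LYP-D3(BJ)/def2-SVP in the gas phase, energies are told in electronic energy and a barrier is measured from the reactant at its lowest located minimum, save where something else is named. The step then faces a 13.9 kcal/mol barrier at ωB97M-V/def2-TZVP//B3LYP-D3(BJ)/def2-SVP in the gas phase, in electronic energy, above the reactant at its lowest located minimum.

B: Now walk through the kinds of energy from that bare electronic value. What about zero-point energy?

A: With zero-point energy included, the step faces an 11.9 kcal/mol barrier at ωB97M-V/def2-TZVP//B3LYP-D3(BJ)/def2-SVP in the gas phase, in electronic energy with zero-point energy, above the reactant at its lowest located minimum. On the level of the geometry, going from electronic energy to electronic energy with zero-point energy at B3LYP-D3(BJ)/def2-SVP in the gas phase lowers the barrier, counted from the reactant at its lowest located minimum, by 2.0 kcal/mol.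

B: Enthalpy next?

A: The step faces an 11.0 kcal/mol barrier at ωB97M-V/def2-TZVP//B3LYP-D3(BJ)/def2-SVP in the gas phase, in enthalpy, above the reactant at its lowest located minimum. Going from electronic energy to enthalpy at B3LYP-D3(BJ)/def2-SVP in the gas phase lowers the barrier, counted from the reactant at its lowest located minimum, by 2.9 kcal/mol.

B: And free energy, the number a rate constant needs?

A: The free energy of activation is the free energy of the saddle point minus that of the reactant, the quantity on which a rate constant depends. The harmonic treatment gives a 13.8 kcal/mol barrier at ωB97M-V/def2-TZVP//B3LYP-D3(BJ)/def2-SVP in the gas phase, in free energy (harmonic, 1 atm), above the reactant at its lowest located minimum.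

B: What about the low modes?

A: Treated after Grimme, they give a 13.1 kcal/mol barrier at ωB97M-V/def2-TZVP//B3LYP-D3(BJ)/def2-SVP in the gas phase, in free energy (low modes after Grimme, 1 atm), above the reactant at its lowest located minimum.

B: And the standard state?

A: Change it, and the harmonic treatment gives a 13.8 kcal/mol barrier at ωB97M-V/def2-TZVP//B3LYP-D3(BJ)/def2-SVP in the gas phase, in free energy (harmonic, 1 M), above the reactant at its lowest located minimum. The Grimme treatment gives a 13.1 kcal/mol barrier at ωB97M-V/def2-TZVP//B3LYP-D3(BJ)/def2-SVP in the gas phase, in free energy (low modes after Grimme, 1 M), above the reactant at its lowest located minimum.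

B: Now hold the structures and vary the level. What comes out?

A: Keeping the structures of the saddle point and of the minima on both sides as B3LYP-D3(BJ)/def2-SVP gave them, the barrier in electronic energy above the reactant at its lowest located minimum in the gas phase is 12.0 kcal/mol at B3LYP-D3(BJ)/def2-SVP, 11.1 kcal/mol at B3LYP-D3(BJ)/6-31G(d), 10.6 kcal/mol at PBE0-D3(BJ)/def2-SVP, 10.9 kcal/mol at PBE0-D3(BJ)/def2-TZVP and 13.9 kcal/mol at ωB97M-V/def2-TZVP.

B: Set them against the level of the geometry, beginning with the smaller basis set of that functional.

A: Set against B3LYP-D3(BJ)/def2-SVP, B3LYP-D3(BJ)/6-31G(d)//B3LYP-D3(BJ)/def2-SVP moves the barrier, counted from the reactant at its lowest located minimum, by 0.9 kcal/mol: the two values count as about the same; both barriers are in electronic energy in the gas phase.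

B: And the other functional, on both basis sets?

A: Set against B3LYP-D3(BJ)/def2-SVP, PBE0-D3(BJ)/def2-SVP//B3LYP-D3(BJ)/def2-SVP lowers the barrier, counted from the reactant at its lowest located minimum, by 1.4 kcal/mol; both barriers are in electronic energy in the gas phase. With the triple-zeta basis, set against B3LYP-D3(BJ)/def2-SVP, PBE0-D3(BJ)/def2-TZVP//B3LYP-D3(BJ)/def2-SVP lowers the barrier, counted from the reactant at its lowest located minimum, by 1.1 kcal/mol; both barriers are in electronic energy in the gas phase.

B: Where does the step lead?

A: The step has a -17.8 kcal/mol reaction energy at B3LYP-D3(BJ)/def2-SVP in the gas phase, in electronic energy, between the minima at the two ends of the path. It also has a -23.5 kcal/mol reaction energy at ωB97M-V/def2-TZVP//B3LYP-D3(BJ)/def2-SVP in the gas phase, in electronic energy, between the minima at the two ends of the path.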